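`O=c1o[cH:6][cH:5][cH:2][cH:1]1.Cc1ccc([CH:7]=[CH2:3])cc1>>Cc1ccc([C@H:7]2[C@@H:1]3C(=O)O[C@@H:6]([CH:5]=[CH:2]3)[CH2:3]2)cc1`

`O=c1o[cH:6][cH:5][cH:2][cH:1]1.F[CH:7]=[CH2:3]>>O=C1O[C@@H:6]2[CH:5]=[CH:2][C@H:1]1[C@@H:7](F)[CH2:3]2`

As drawn, from left to right, either reaction is a Diels-Alder reaction of a 2-pyrone with an alkene.

The 4-methylphenyl member and the fluoro member start from the same diene, the pyrone `O=c1[cH:1][cH:2][cH:5][cH:6]o1`. This pyrone is a six-membered ring of five carbons and one oxygen, with a carbonyl group on one of the carbons. Its diene runs along C1, C2, C5 and C6: C1 stands next to the carbonyl carbon, and C6 stands next to the ring oxygen. The alkene partner in each member has the two carbons C3 and C7, and C3 is a methylene end in both.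

Two bonds form in each reaction: C1-C7 and C6-C3. No bond breaks as drawn. In the same step, C1-C2 and C5-C6 drop to single bonds, C2-C5 rises to a double bond, and C7-C3 drops to a single bond.

The one group that changes stands on C7: a 4-methylphenyl group in the 4-methylphenyl member, a fluorine atom in the fluoro member. C7 is a reacting atom, one end of the new bond C1-C7, and the group sits directly on it.

Each product is a bicyclic lactone. C1 and C6 are its bridgeheads, joined by three bridges: the carbonyl carbon with the ring oxygen, C2 with C5, and C7 with C3. The changed group stays on C7, next to the bridgehead C1.

All barriers here come from one level, B3LYP-D3(BJ)/def2-SVP, in the gas phase; which barrier is the lower is said only for gaps over 1.0 kcal/mol; each structure is optimised at B3LYP-D3(BJ)/def2-SVP, and the harmonic frequencies are computed on it at the same level; the two barriers have the same kind of zero: the separated molecules; the zero-point-corrected energy is the electronic energy plus the zero-point energy of the harmonic vibrations.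

In electronic energy, the 4-methylphenyl member has a barrier of 13.3 kcal/mol and the fluoro member one of 17.5 kcal/mol, a gap of 4.2 kcal/mol with the 4-methylphenyl member as the lower.

The 4-methylphenyl member comes to a barrier of 14.7 kcal/mol in the zero-point-corrected energy, the fluoro member to one of 19.0 kcal/mol; between the two lies a gap of 4.3 kcal/mol, the 4-methylphenyl member being the lower.

With the change of the kind of energy the 4-methylphenyl member's barrier moves by +1.4 kcal/mol and the fluoro member's by +1.5 kcal/mol; the gap, the fluoro member's barrier less the 4-methylphenyl member's, goes from +4.2 kcal/mol to +4.3 kcal/mol: a move of 0.1 kcal/mol.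

With 178 pairs of 125 reactions of this class counted, a gap moves by 0.1 kcal/mol in the median where a barrier moves by 1.5 kcal/mol (sizes alone), and by 0.2 kcal/mol or less in eight pairs of ten; 128 of the pairs have a gap that is called in electronic energy: in the zero-point-corrected energy the order is kept in 126 of these, turned round in none and too close to call in 2; the count takes in this pair too.

When a further pair of the class is taken up, the gap in the zero-point-corrected energy is estimated as the gap in electronic energy, plus or minus 0.2 kcal/mol in eight cases of ten; the barriers themselves move at least twice as far: 1.5 kcal/mol in the median against 0.1 kcal/mol; what is counted is what the change of the kind of energy does to a pair's gap, not the error of the harmonic treatment.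

Here the gap moves by 0.1 kcal/mol, which is within the allowance of 0.2 kcal/mol; and the order stands: the lower barrier is the 4-methylphenyl member's in electronic energy and in the zero-point-corrected energy.

How often such an estimate holds was counted on some computed cases of the class; for further cases it may hold less often.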